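In `CC(C)(C)[C:3]1=[CH:5][CH2:4][S:9](=O)(=O)[CH2:10][CH:7]=[CH:6]1>>CC(C)(C)/[C:3]([CH:5]=[CH2:4])=[CH:6]/[CH:7]=[CH2:10].O=[S:9]=O`, the bonds to break are C4-S9 and C10-S9, and no pair of atoms unbonded on the left is joined on the right. As drawn, from left to right, this step is a cheletropic loss of sulfur dioxide from a 2,7-dihydrothiepine 1,1-dioxide to a hexa-1,3,5-triene whose middle double bond is cis along the chain. The reactant is a seven-membered ring of six carbon atoms and one sulfur atom. The sulfur atom S9 bears two oxygen atoms and is bonded to the methylene carbons C4 and C10. From C4 the ring continues through C5, C3, C6 and C7 to C10. C3 carries a tert-butyl group, and C5, C6 and C7 each bear one hydrogen atom. The product side holds two separate molecules. One is sulfur dioxide, made up of S9 and its two oxygen atoms. The other is an open chain of six carbon atoms in the order C4, C5, C3, C6, C7, C10, with methylene ends at C4 and C10. C4-C5 rises to a double bond, C3-C6 rises to a double bond, and C7-C10 rises to a double bond. C5-C3 drops to a single bond, and C6-C7 drops to a single bond. Electronic energies in the gas phase are used throughout; by reaction energy is meant the difference between the separate, relaxed molecules of the two sides; the geometries come from B3LYP-D3(BJ)/def2-SVP and stay the same at both levels. This step's reaction energy reads 16.5 kcal/mol at B3LYP-D3(BJ)/def2-SVP and 20.1 kcal/mol at B3LYP-D3(BJ)/def2-TZVP; that is a shift of +3.6 kcal/mol. Among the 137 steps counted for this class, the same change of level shifts the reaction energy by +3.2 kcal/mol in the median, by +1.7 kcal/mol to +3.9 kcal/mol in eight of ten; this step is among those counted and lies inside that span. Given a further step of the class, the estimate of the reaction energy at B3LYP-D3(BJ)/def2-TZVP is the value at B3LYP-D3(BJ)/def2-SVP plus 3.2 kcal/mol; the margin is 1.5 kcal/mol (how far the span above reaches from its median); it is the shift's spread that the margin measures: how near either level comes to the true value is another matter. On this step: 16.5 kcal/mol plus 3.2 kcal/mol gives 19.7 kcal/mol; the calculation at B3LYP-D3(BJ)/def2-TZVP has 20.1 kcal/mol, 0.4 kcal/mol away, inside the margin.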